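The methyl member is `Clc1ccc([C:2]([CH:10]=[C:1]=[O:4])=[O:5])cc1.C[CH:3]=[O:8]>>C[C@@H:3]1[O:5][C:2](c2ccc(Cl)cc2)=[CH:10][C:1](=[O:4])[O:8]1` and the hydrogen member is `Clc1ccc([C:2]([CH:10]=[C:1]=[O:4])=[O:5])cc1.[CH2:3]=[O:8]>>Clc1ccc([C:2]2=[CH:10][C:1](=[O:4])[O:8][CH2:3][O:5]2)cc1`.

Taken from left to right as drawn, the one reaction is a [4+2] cycloaddition of an alpha-oxoketene with a carbonyl compound to a 1,3-dioxin-4-one and so is the other.

Same in both: the left-hand side holds the alpha-oxoketene `[O:4]=[C:1]=[CH:10][C:2](=[O:5])c1ccc(Cl)cc1` and a second, smaller partner with a carbon-oxygen double bond, C3 to O8. In the ketene, C2 carries the para-chlorophenyl ring, the carbonyl oxygen O5 and C10, and the chain runs on from C10 through C1 to O4 with cumulated double bonds. The right-hand side is one molecule, built around a six-membered ring whose atoms, in order, are C3, O5, C2, C10, C1 and O8.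

O5-C3 forms and C1-O8 forms, and these are the two new bonds. No pair of atoms bonded on the left stands unbonded on the right. C3-O8 drops to a single bond. O5-C2 drops to a single bond, C10-C1 drops to a single bond, and C2-C10 rises to a double bond.

The one group that is changed stands on C3. In the methyl member the partner is acetaldehyde, `C[CH:3]=[O:8]`, with a methyl group on C3, and the product is `C[C@H:3]1[O:8][C:1](=[O:4])[CH:10]=[C:2](c2ccc(Cl)cc2)[O:5]1`. In the hydrogen member the partner is formaldehyde, `[CH2:3]=[O:8]`, with a hydrogen in that position, and the product is `[O:4]=[C:1]1[CH:10]=[C:2](c2ccc(Cl)cc2)[O:5][CH2:3][O:8]1`. On the right-hand side C3 lies in the ring between O5 and O8, so on both sides the group sits directly on an atom whose bonds change.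

Lower means further towards the negative; at 1.0 kcal/mol or less apart, two reaction energies are too close to call; right-hand side less left-hand side, taken between the separate, relaxed molecules of the two sides: that is either member's reaction energy; what is compared throughout is the reaction energy at B3LYP-D3(BJ)/def2-SVP in the gas phase; the same structures, optimised at B3LYP-D3(BJ)/def2-SVP, are used for both kinds of energy, and the harmonic frequencies come from that level; each free energy is that of ideal gases at 1 atm and 298.15 K; both reactions join two molecules into one; the entropy lost with the free motion of two molecules enters only the free energy, with a plus sign.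

In electronic energy the reaction energy of the methyl member is -34.4 kcal/mol and that of the hydrogen member -36.7 kcal/mol; the two differ by 2.3 kcal/mol, with the hydrogen member the lower.

In free energy the methyl member shows a reaction energy of -14.5 kcal/mol, the hydrogen member one of -17.3 kcal/mol, so that the hydrogen member lies 2.8 kcal/mol lower.

On paper, the hydrogen member's reaction forwards and the methyl member's backwards add up to an exchange, whose energy is the hydrogen member's reaction energy less the methyl member's.

On going from electronic energy to free energy the reaction energy of the methyl member shifts by +19.9 kcal/mol, the one of the hydrogen member by +19.4 kcal/mol; the difference reads -2.3 kcal/mol in electronic energy and -2.8 kcal/mol in free energy and so changes by 0.5 kcal/mol.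

The count for this class covers 824 pairs built from 468 reactions: a pair's difference changes by a median of 0.4 kcal/mol, against 19.7 kcal/mol for a reaction energy alone, both as sizes; in eight pairs out of ten the change is 0.8 kcal/mol or less; 551 pairs can be ranked in electronic energy, and in free energy the ranking is unchanged in 498, reversed in 3 and lost, as too close, in 50; that count includes this pair.

Looking ahead to the next pair of this class, the difference in electronic energy is kept as the estimate in free energy, with 0.8 kcal/mol either way covering eight cases out of ten; in 498 of the 551 ranked pairs the lower member stays the same; the 0.4 kcal/mol of a difference compares with 19.7 kcal/mol for a reaction energy on its own: at least double; whether the harmonic treatment is right in itself, these counts do not say.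

In this pair the difference changes by 0.5 kcal/mol, within the rule's 0.8 kcal/mol; the ranking is the same both times: the hydrogen member lies lower in electronic energy and in free energy.

How often such an estimate holds was counted on some computed cases of the class; for further cases it may hold less often.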